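`Cc1c([C:5](C2CC2)=[O:2])[n+]([O-])c2cc(Cl)c(Cl)cc2[n+]1[O-].[RuH:1]<-1<-2<-3<-4<-56(<-[NH:3](C)CC[O]6)<-[c]6([cH]1[c]5(C)[cH]2[c]4(C)[cH]63)C`

Much stays put on both sides of this step. The quinoxaline dioxide frame keeps its oxygens on both ring nitrogens, its dichloro benzene ring, its methyl group and its cyclopropyl group, and the cyclopropane ring stays whole. On the metal side, the arene ring and the alkoxide oxygen stay on ruthenium, and N3 keeps its methyl group and its ethylene arm, which ties it to that oxygen in a chelate ring.

Here is the step, a cyclopropyl ketone on a quinoxaline dioxide meeting a ruthenium hydride complex, with a secondary alcohol and a ruthenium amide on the far side: `Cc1c([C:5](C2CC2)=[O:2])[n+]([O-])c2cc(Cl)c(Cl)cc2[n+]1[O-].[RuH:1]<-1<-2<-3<-4<-56(<-[NH:3](C)CC[O]6)<-[c]6([cH]1[c]5(C)[cH]2[c]4(C)[cH]63)C>>Cc1c([C@H:5](C2CC2)[OH:2])[n+]([O-])c2cc(Cl)c(Cl)cc2[n+]1[O-].[Ru:1]<-1<-2<-3<-4<-56([N:3](C)CC[O]6)<-[c]6(C)[cH]5[c]4(C)[cH]1[c]2([cH]36)C`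

Now read the left-hand side. In the starting complex Ru1 carries mesitylene and an amino alkoxide, with H1 sitting directly on the metal and H3 sitting on N3, the amine nitrogen. The acceptor is the carbonyl C5-O2, whose carbon C5 also carries the cyclopropyl group and the quinoxaline ring. In kind, the step is a transfer of two hydrogens, one from ruthenium and one from nitrogen, to a carbonyl group. As drawn, C5-H1 and O2-H3 form, and Ru1-H1 and N3-H3 break, leaving C5 as the carbinol carbon and N3 as an amide nitrogen still held on Ru1. The source of the energies and structures is OrbMol v2, which is a neural network potential.

The drawing leaves some things open. Do the ketone and the metal complex drift apart at either end? At the start and at the end the two molecules make up a single complex. This is one step of the cycle, from a complex taken as already formed.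

Do H1 and H3 travel as a pair, or does one go ahead of the other? And does anything sit between the ends? No bond lengths are given for the start and the end, as too few were checked. Ru1-H1 is 1.73 Å at the top of the barrier, and C5-H1 is 1.54 Å at the top of the barrier. At the top of the barrier N3-H3 reads 1.04 Å, and O2-H3 comes to 1.70 Å at the top of the barrier. At this saddle point the hydride is in motion, and the proton is still on nitrogen. At the top of the barrier the angle Ru1-H1-C5 comes to 151°, and the angle N3-H3-O2 measures 164° at the top of the barrier. At the top of the barrier O2-C5 is 1.25 Å, and Ru1-N3 is 2.15 Å at the top of the barrier. The path runs through to the alcohol, and it is less sure that no ion pair, with the hydride alone moved, lies on the way behind a saddle point of its own.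

That leaves the energies, taken in order along the path. OrbMol v2 approximates ωB97M-V/def2-TZVPD; a small network trained at that level on similar steps corrected the electronic energies. Start from the left-hand side of the step. Values are gas-phase electronic energy, measured from the first minimum. The ketone complex faces a climb of 12.4 kcal/mol to the saddle point. One conformer and arrangement of the partners was followed, and a lower one may exist. The end lies 4.5 kcal/mol below the start, and the alcohol complex needs 16.9 kcal/mol for the reverse step. Zero-point energy is left out of the electronic energies, while a hydrogen moves in this step.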